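`C[C:4](/[CH:1]=[C:9](/c1cc(F)cc(F)c1)[CH:2]=[CH2:5])=[C:7]=O`

Notes to self on this ring closure. Start with what sits where in the reactant. C7 is the ketene carbon, doubly bonded to its oxygen on one side and to C4 on the other. C4 carries a methyl group. Next along the chain comes C1, a carbon with one hydrogen, then C9, which carries a phenyl ring with two fluorines, both meta to the point of attachment. From C9 a vinyl group runs out: C2 with one hydrogen, and C5 as the methylene end.

The reaction with its labels: `C[C:4](/[CH:1]=[C:9](/c1cc(F)cc(F)c1)[CH:2]=[CH2:5])=[C:7]=O>>C[C:4]1=[CH:1][C:9](c2cc(F)cc(F)c2)=[CH:2][CH2:5][C:7]1=O`

Read along the chain from C7 to C5, the reactant has three carbon-carbon double bonds, C7-C4, C1-C9 and C2-C5, with the single bonds C4-C1 and C9-C2 between them. Across the C1-C9 double bond, C4 and C2 stand on the same side as drawn, the arrangement a ring needs. The two ends of the chain are C7 and C5, and in the product these two carbons are joined. That is the one new bond; nothing breaks and no hydrogen moves. The methyl group stays on C4 and the aryl group stays on C9. C7 keeps its oxygen and is now a ketone carbon between C4 and C5, while C5 is a ring methylene with its two hydrogens. The double bonds of the product lie between C4 and C1 and between C9 and C2, and these two and the carbonyl make one conjugated run. The product as drawn is a six-membered ring ketone. What remains to ask is how high the barrier to this closure is.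

Energies are electronic, at B3LYP-D3(BJ)/def2-SVP; the barrier is counted from the minimum at the reactant end of the path; each number in a solvent rests on single points at the gas-phase geometries and is set against the gas phase; 0.5 kcal/mol or less counts as about the same. For this ring closure the calculation finds a barrier of 6.4 kcal/mol in the gas phase. In acetonitrile the conductor-like model lowers the barrier by 0.5 kcal/mol and SMD lowers it by 0.7 kcal/mol: the first counts as about the same as in the gas phase. In toluene the conductor-like model lowers the barrier by 0.3 kcal/mol and SMD lowers it by 0.5 kcal/mol: both count as about the same as in the gas phase. Acetonitrile and toluene leave the barrier about where the other does, 0.2 kcal/mol apart, both in the conductor-like model. The charges are IAO charges. The labelled atoms are the ring carbons of the product as drawn, C1, C2, C4, C5, C7 and C9: C7-C5 forms, C4-C1 rises to a double bond, C9-C2 rises to a double bond, C7-C4 drops to a single bond, C1-C9 drops to a single bond, and C2-C5 drops to a single bond. The labelled atoms bear about as much charge, whatever its sign, at the transition state as at the reactant end of the path. Take 100 steps computed alike whose labelled atoms bear about as much charge, signs aside, at the transition state: acetonitrile in the conductor-like model lowers the barrier in 46 of them, leaves it about the same in 36 and raises it in 18; this step is among the 36 with about the same barrier; in SMD acetonitrile lowers this step's barrier.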